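Three bonds are at stake in the step `C[O:3][C:9]Cl.O=[N+]([O-])c1cccc([SiH3:5])c1>>C[O:3][C@H:9](Cl)[SiH2:5]c1cccc([N+](=O)[O-])c1`. C9-Si5 and C9-H5 form, and Si5-H5 breaks. As drawn, from left to right, this step is an insertion of a singlet carbene into the Si-H bond of a hydrosilane. Partner A is `C[O:3][C:9]Cl`, which bears O3 and C9, and partner B is `O=[N+]([O-])c1cccc([SiH3:5])c1`, which bears Si5 and H5.

In partner A, C9 carries two substituents, the chlorine and O3 of the methoxy group. In the product it carries four: those two, Si5 and H5. In partner B, Si5 bears three hydrogens, H5 among them, and the aromatic ring with its nitro group. Several questions are open from the drawing alone. Which partner gives electrons to the other? How far has each of the three bonds come at the saddle point, and is the new bond to hydrogen further on than the new bond to silicon? How high is the climb, and where does the step end?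

Take the electrons, beginning with the frontier orbitals: the gap from the HOMO of partner A to the LUMO of partner B at B3LYP-D3(BJ)/def2-SVP, 4.0 eV, is smaller than the gap from the HOMO of partner B to the LUMO of partner A at B3LYP-D3(BJ)/def2-SVP, 6.2 eV. Bond orders are Wiberg bond orders in the IAO basis and charges are IAO charges. The saddle point itself has a net charge of 0.00 e on partner A at the transition state and a net charge of 0.00 e on partner B at the transition state. Within partner B, the atoms tell their own story. The comparison on the atom that moves sets H5 with a charge of -0.11 e at the reactant end of the path beside H5 with a charge of 0.12 e at the transition state. On silicon, the same comparison sets Si5 with a charge of 0.63 e at the reactant end of the path beside Si5 with a charge of 0.40 e at the transition state.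

Now the geometry. The optimised saddle point has C9-Si5 at 2.94 Å and C9-H5 at 1.19 Å and Si5-H5 at 2.02 Å. The ends of the path give the scale: the reactant end has an Si5-H5 distance of 1.49 Å at the reactant end of the path, and the product end has a C9-Si5 distance of 1.93 Å at the product end of the path and a C9-H5 distance of 1.10 Å.

How far has each bond come in electronic terms? C9-Si5 has covered 53% of the way to its product bond order at the transition state. C9-H5 has covered 76% of the way to its product bond order. Si5-H5 has covered 77% of the way to its product bond order. Set side by side, the bond order of C9-Si5 at the transition state, 0.47, is smaller than that of C9-H5, 0.71. At the transition state, C9-H5 is further along than C9-Si5, and at the transition state, Si5-H5 and C9-H5 are about equally far along. What of O3-C9, the link from the reacting carbon to its oxygen? The saddle point has a bond order of 1.26 for O3-C9 at the transition state.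

Where, then, does this structure lie between the two ends? The three forming and breaking bonds have made 69% of their change in bond order on average, and this is a late transition state. The path has a single stage, with a synchronicity of 0.89 at the transition state.

That leaves the energy of the step. The level is B3LYP-D3(BJ)/def2-SVP in the gas phase, the energies are given in electronic energy and a barrier is counted from the complex of the two partners, unless something else is named. How high is the climb? Keeping the structures of the saddle point and of the minima on both sides as B3LYP-D3(BJ)/def2-SVP gave them, the barrier in electronic energy above the complex of the two partners in the gas phase is 18.3 kcal/mol at B3LYP-D3(BJ)/def2-SVP, 21.4 kcal/mol at B3LYP-D3(BJ)/6-31G(d), 26.9 kcal/mol at M06-2X/6-311+G(d,p) and 26.8 kcal/mol at M06-2X/def2-TZVP. Where the step ends, the calculation places a reaction energy of -52.0 kcal/mol between the minima at the two ends of the path, in electronic energy at B3LYP-D3(BJ)/def2-SVP in the gas phase.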